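`Fc1ccccc1[CH2:4][OH:1].CC(C)[CH:6]=[O:2]`

Study notes on this step, for when I come back to it. Start with what the two drawings carry. In the alcohol, C4 holds O1, H4, a second hydrogen, and a benzene ring; the ring carbon next to the one bearing C4 carries fluorine. O1 is a hydroxyl oxygen and carries H1. In the aldehyde, C6 holds O2 by a double bond, one hydrogen of its own and an isopropyl group, and O2 has nothing else on it. So the groups beside the reacting atoms are a fluorinated ring on one partner and a branched alkyl group on the other, and neither group changes in the drawing.

The step as drawn: `Fc1ccccc1[CH2:4][OH:1].CC(C)[CH:6]=[O:2]>>Fc1ccccc1[CH:4]=[O:1].CC(C)[CH2:6][OH:2]`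

As drawn, from left to right, this step is an uncatalysed transfer of two hydrogens from an alcohol to a carbonyl group.

Reading the labels across the arrow, H4 goes from C4 to C6, and H1 goes from O1 to O2. Two bonds form, H4-C6 and H1-O2. Two break, H4-C4 and O1-H1. C4-O1 rises to a double bond, and C6-O2 drops to a single bond. So the alcohol partner becomes an aldehyde with the same ring, and the aldehyde partner becomes an alcohol with the same isopropyl group.

Two conventions to keep straight. What follows is electronic energy at B3LYP-D3(BJ)/def2-SVP in the gas phase wherever nothing else is named, with each barrier counted from the complex of the two partners. The bond orders are of Wiberg's kind, in the IAO basis.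

Look at the two bonds that form, H4-C6 and H1-O2, and at the two that break, H4-C4 and O1-H1: 26% into the stretch of the path in which the bonds change, the electronic energy at B3LYP-D3(BJ)/def2-SVP in the gas phase stands at 16.9 kcal/mol above the complex of the two partners; H4-C6 is 1.67 Å long (bond order 0.12), H1-O2 is 1.47 Å long (0.17), H4-C4 is 1.13 Å long (0.80), O1-H1 is 0.99 Å long (0.70).

Do H4-C4 and O1-H1 change together, or one after the other? Along the path H4-C4 and O1-H1 change together.

And where do H4-C6 and H1-O2 reach the midpoint of their change? H4-C6 reaches half of its change at 46% of the stretch of the path in which the bonds change, and H1-O2 reaches half of its change at 47% of that stretch.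

Where does the transition state lie? The transition state comes at 46% of that stretch, and judged by how far the bond changes have come, the transition state is central.

How far along are the four bonds there? At the transition state, H4-C6, H1-O2, H4-C4 and O1-H1 are about equally far along.

How high is that transition state? The calculation finds a barrier in electronic energy above the complex of the two partners at B3LYP-D3(BJ)/def2-SVP in the gas phase that comes to 27.7 kcal/mol. Beside it stands a barrier in electronic energy above the complex of the two partners at ωB97M-V/def2-TZVP//B3LYP-D3(BJ)/def2-SVP in the gas phase that comes to 34.3 kcal/mol.

Back to H4-C6, H1-O2, H4-C4 and O1-H1: 95% into the stretch of the path in which the bonds change, the electronic energy at B3LYP-D3(BJ)/def2-SVP in the gas phase stands at 6.7 kcal/mol above the complex of the two partners; H4-C6 is 1.11 Å long (bond order 0.90), H1-O2 is 0.97 Å long (0.77), H4-C4 is 1.98 Å long (0.04), O1-H1 is 1.65 Å long (0.10).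

At 95% of that stretch the path is not yet at its end: the energy there lies 6.2 kcal/mol above the minimum at the product end of the path. The step carries a reaction energy in electronic energy between the minima at the two ends of the path at B3LYP-D3(BJ)/def2-SVP in the gas phase that comes to 0.5 kcal/mol.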